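`FC(F)[C:5]#[N+:9][S-:3].CS[CH:1]=[CH2:4]>>CS[C@@H:1]1[C:5](C(F)F)=[N:9][S:3][CH2:4]1`

`[CH:5]#[N+:9][S-:3].CS[CH:1]=[CH2:4]>>CS[C@H:1]1[CH:5]=[N:9][S:3][CH2:4]1`

As drawn, from left to right, either reaction is a 1,3-dipolar cycloaddition of a nitrile sulfide to an alkene.

Both reactions use the same alkene, a vinyl sulfide: C1 carries the methylthio group and C4 is the bare methylene end. Both also use the same three-atom chain in the other partner, with C5 triple-bonded to N9 and N9 bonded to S3, drawn with a positive charge on N9 and a negative charge on S3. The two ends of that chain each join one end of the alkene. C5-C1 forms, and S3-C4 forms. C1-C4 drops to a single bond, and C5-N9 drops to a double bond. No bond breaks, and the nitrogen-sulfur bond stays in place. One group separates the two reactions, and it sits on C5, an atom that gains a new bond. In the difluoromethyl member C5 carries a difluoromethyl group, a carbon with two fluorines and one hydrogen; in the hydrogen member C5 carries a plain hydrogen. Each product is a five-membered ring of three carbons, one nitrogen and one sulfur, with a carbon-nitrogen double bond. The changed group stays on the ring carbon of that double bond, and the methylthio group stays on the neighbouring ring carbon.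

The barriers are given in electronic energy, all of them at B3LYP-D3(BJ)/def2-SVP; both members' barriers are counted from the separated molecules; the geometries come from the gas phase for both media; two barriers that lie 1.0 kcal/mol or less apart count as too close to call.

In the gas phase one finds a barrier of 2.1 kcal/mol for the difluoromethyl member and of 5.9 kcal/mol for the hydrogen member; the gap is 3.8 kcal/mol, and the lower barrier is the difluoromethyl member's.

The difluoromethyl member's barrier stands at 3.5 kcal/mol and the hydrogen member's at 7.6 kcal/mol in a conductor-like polarizable continuum model of toluene: the difluoromethyl member has the lower barrier, by 4.1 kcal/mol.

The change from the gas phase to the conductor-like model of toluene moves the difluoromethyl member's barrier by +1.4 kcal/mol and the hydrogen member's by +1.7 kcal/mol; taken as the hydrogen member's barrier less the difluoromethyl member's, the gap is +3.8 kcal/mol in the gas phase and +4.1 kcal/mol in the conductor-like model of toluene, a move of 0.3 kcal/mol.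

Across 522 counted pairs of 364 reactions in this class, a gap moves by 0.3 kcal/mol in the median where a barrier moves by 1.5 kcal/mol (sizes alone), and by 0.6 kcal/mol or less in eight pairs of ten; among the 284 pairs with a called gap in the gas phase the order is the same in the conductor-like model of toluene for 258, the other way round for none and too close to call for 26; this pair is among those counted.

Where a further pair of the class comes in, carry the gap over from the gas phase to the conductor-like model of toluene unchanged and allow 0.6 kcal/mol, which covers eight cases of ten; a barrier by itself moves by 1.5 kcal/mol in the median, at least twice as far as a gap (0.3 kcal/mol); what is counted is what the change of medium does to a pair's gap, not the error of the continuum model.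

For this pair the gap's move is 0.3 kcal/mol: within the 0.6 kcal/mol that covers eight cases of ten; and the order stands: the lower barrier is the difluoromethyl member's in the gas phase and in the conductor-like model of toluene.

How often such an estimate holds was counted on some computed cases of the class; for further cases it may hold less often.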